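One bond has to be made and one has to be broken in `C/[C:8]([C:5](=[O:7])[NH2:9])=[C:1](/C)N>>C[C:8](=[C:5]=[O:7])[C:1](C)(N)[NH2:9]`. C1-N9 forms. C5-N9 breaks. What is called its class here: steps of two public data sets, computed anew, whose bonds form, break and change in order between the same elements and in the same pattern as this one's.

The reactant is an unsaturated primary amide that also carries an amino group on its alkene. Its carbonyl carbon, C5, is doubly bonded to O7, singly bonded to the amide nitrogen N9, and singly bonded to the alkene carbon C8. C8 bears a methyl group and is doubly bonded to C1. C1, the other alkene carbon, bears a methyl group of its own and the amino group. The nitrogen of that amino group carries no label, and none of its bonds changes in this step. The two methyl groups likewise keep their bonds.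

C5 and C1 are both neighbours of C8, so the nitrogen N9 passes between the two ends of a three-carbon chain. It leaves C5 and attaches to C1, and it keeps both of its hydrogens on the way. The step is an isomerisation: one molecule goes in, one molecule comes out, and no atom is gained or lost. C8-C1 drops to a single bond, and C5-C8 rises to a double bond. O7 is drawn doubly bonded to C5 on both sides of the arrow.

The product is a ketene. C5 now bears O7 and C8, each by a double bond, and C1 bears two amino groups, a methyl group and C8. At the saddle point, C1, C8, C5 and N9 form a four-membered ring, and the C5-O7 bond lies outside it.

Electronic energies in the gas phase, barriers from the minimum at the reactant end of the path; both levels on geometries from B3LYP-D3(BJ)/def2-SVP. The barrier of this step: 47.6 kcal/mol at M06-2X/def2-TZVP; 45.7 kcal/mol at ωB97M-V/def2-TZVP; the move, -1.9 kcal/mol. Of its class 181 steps are computed alike: for them that move has a median of -1.5 kcal/mol, and eight of ten lie between -2.2 kcal/mol and -0.9 kcal/mol: this step lies inside that span. A next step of this class computed alike: its barrier at M06-2X/def2-TZVP plus the class's median, give or take 0.7 kcal/mol, is what to expect at ωB97M-V/def2-TZVP: it held in eight of ten or more of these steps. For this step too the sum came within the allowance: 46.1 kcal/mol, 0.4 kcal/mol from its barrier at ωB97M-V/def2-TZVP; with nothing added the two barriers lie 1.9 kcal/mol apart; this step is one of the 181 steps counted.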